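`C/[CH:8]=[S+:2]/[O-:4].CC(C)(C)C(=O)[CH:6]=[CH2:1]`

The ring of reacting atoms at the saddle point has five members, C8, S2, O4, C1 and C6, and it belongs to the reaction `C/[CH:8]=[S+:2]/[O-:4].CC(C)(C)C(=O)[CH:6]=[CH2:1]>>CC(C)(C)C(=O)[C@H:6]1[C@H:8](C)[S:2][O:4][CH2:1]1`. Three of these atoms come from `C/[CH:8]=[S+:2]/[O-:4]`: the carbon C8, which bears a methyl group and one hydrogen, the sulfur S2 and the oxygen O4. C8 is doubly bonded to S2, which bears a formal positive charge, and O4 is singly bonded to S2 and bears a formal negative charge. The other two atoms come from `[CH2:1]=[CH:6]C(=O)C(C)(C)C`: C1 is the terminal methylene carbon of the vinyl group, and C6 is the inner vinyl carbon, which carries the carbonyl group with its tert-butyl substituent. The chain from C8 through S2 to O4 has two ends, and the double bond C6-C1 has two ends as well. Two pairings of these ends are open as drawn: C8 with C6 and O4 with C1, or C8 with C1 and O4 with C6. The product `C[C@@H:8]1[S:2][O:4][CH2:1][C@H:6]1C(=O)C(C)(C)C` carries the pairing of C8 with C6 and of O4 with C1. Two bonds therefore form in the same step, C8-C6 and O4-C1. C8-S2 drops to a single bond, and C6-C1 drops to a single bond. S2-O4 is drawn as a single bond on both sides of the arrow. The formal charges on S2 and O4 are absent from the product as drawn, and C6 and C8 are stereocentres there. The transition state of this step is exo, with the ketone's carbonyl group s-cis to the reacting double bond C6-C1. How high is the climb to this saddle point?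

No structure was relaxed in a solvent: each number there rests on single points at the gas-phase geometries and is set against the gas phase; energies are electronic, at B3LYP-D3(BJ)/def2-SVP, the barrier counted from the complex of the two partners; 0.5 kcal/mol or less counts as about the same. The calculation gives this step a barrier of 14.2 kcal/mol in the gas phase. The new carbon-oxygen bond joins O4 to the methylene end C1. In the conductor-like model acetonitrile raises the barrier by 0.2 kcal/mol and toluene raises it by 0.1 kcal/mol: both count as about the same as in the gas phase. The methyl group stays on C8 in every drawn structure. In SMD acetonitrile lowers the barrier by 0.4 kcal/mol and toluene lowers it by 0.2 kcal/mol: both count as about the same as in the gas phase. The oxygen O4 stays bonded to S2 in every drawn structure. The two continuum models part most for acetonitrile: SMD gives a barrier 0.6 kcal/mol lower than the conductor-like model. The new carbon-carbon bond joins C8 to C6, the carbon that carries the carbonyl group. Charges are IAO charges. The labelled atoms are the methyl-bearing carbon C8, the sulfur S2 and the oxygen O4 of the sulfur-containing reactant and the vinyl carbons C6 and C1 of the ketone, and the bonds that change at them are C8-C6 and O4-C1, which form, C8-S2 and C6-C1, which drop to single bonds, and S2-O4, which changes in its computed order though it is drawn as a single bond on both sides. Signs aside, the labelled atoms bear 0.49 e less charge at the transition state than at the reactant end of the path. In every 100 steps computed alike whose labelled atoms bear over 0.10 e less charge, signs aside, at the transition state, acetonitrile in the conductor-like model lowers the barrier in 31, raises it in 34 and leaves it about the same in 35: this step belongs to the 35 with about the same barrier; in SMD acetonitrile leaves this step's barrier about the same. The def2-SVP basis is too small for the bonds of oxidised sulfur. B3LYP-D3(BJ)/def2-SVP puts this step's gas-phase barrier too low: on the same geometries ωB97M-V/def2-TZVP gives 22.2 kcal/mol.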